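Exam question: how high is the barrier of the step below, how long are its two breaking bonds at the transition state, and where on the path does that transition state stand?

The forecaster saw the structures, the bonds that change, the level and the medium, and it saw no number of the calculation. The step as drawn is `COC(=O)[C:5]1=[C:8](C(OC)OC)[C@H:2]2O[C@@H:3]1[CH:7]=[CH:4]2>>COC(=O)[C:5]#[C:8]C(OC)OC.o1[cH:2][cH:4][cH:7][cH:3]1`. As drawn, from left to right, this step is a retro-Diels-Alder loss of an alkyne from a 7-oxanorbornadiene to a furan.

In the reactant, C2 and C3 are the two bridgehead carbons. They are linked by the oxygen bridge and by two routes of two carbons each: C4 and C7 on one side, C8 and C5 on the other. C5 carries the methyl ester group, and C8 carries the dimethoxymethyl group. Two bonds break, C2-C8 and C3-C5, and no new bond forms between separate atoms. C5 and C8 leave as the alkyne, with the ester group and the dimethoxymethyl group at its two ends, and C5-C8 rises to a triple bond. C2, C3, C4 and C7 stay with the oxygen as the five-membered furan ring.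

From these structures the forecaster reasoned that the bent oxygen bridge and the gain of the furan ring should ease the step, while the change of an alkene into an alkyne and the loss of two carbon-carbon single bonds should cost energy. It reasoned that the ester group on C5 should reduce the barrier somewhat. The forecaster expected both breaking bonds to be stretched at the transition state, since the furan ring would repay the motion only with both of them loosened. It expected C3-C5 to be the longer of the two, since negative charge building at C5 should spread into the carbonyl group. The forecaster judged the step to be close to thermoneutral in electronic energy, and it concluded that the transition state should be central.

Now to the calculation. Unless something else is named, an energy here is an electronic energy at ωB97M-V/def2-TZVP on geometries from B3LYP-D3(BJ)/def2-SVP in the gas phase, and a barrier is counted from the minimum at the reactant end of the path. For the climb to the saddle point, the calculation gives a 38.9 kcal/mol barrier in electronic energy above the minimum at the reactant end of the path at ωB97M-V/def2-TZVP//B3LYP-D3(BJ)/def2-SVP in the gas phase. The blind forecast of 30.0 kcal/mol for the barrier in electronic energy above the minimum at the reactant end of the path at ωB97M-V/def2-TZVP//B3LYP-D3(BJ)/def2-SVP in the gas phase was 8.9 kcal/mol too low. For the whole step the computed profile has a reaction energy of 15.9 kcal/mol in electronic energy between the minima at the two ends of the path at ωB97M-V/def2-TZVP//B3LYP-D3(BJ)/def2-SVP in the gas phase. At this level and between these minima, the step is more uphill than the forecaster's guess of close to thermoneutral.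

The geometry comes next. On the side of the acetal-bearing carbon, the bicycle has a C2-C8 distance of 1.56 Å at the reactant end of the path, and the saddle point has a C2-C8 distance of 2.13 Å at the transition state. The forecast of 2.18 Å for C2-C8 was 0.05 Å too long, which counts as a hit. On the side of the ester-bearing carbon, the bicycle has a C3-C5 distance of 1.56 Å at the reactant end of the path, and the saddle point has a C3-C5 distance of 2.17 Å at the transition state. For this second bond, the forecast of 2.27 Å for C3-C5 was 0.10 Å too long, which counts as a hit.

How far have the bonds changed at the saddle point? The charges are IAO charges and the bond orders are of Wiberg's kind, in the IAO basis, at B3LYP-D3(BJ)/def2-SVP. The optimised structure has a bond order of 0.39 for C2-C8 at the transition state and a bond order of 0.36 for C3-C5. Around the furan carbons it shows a bond order of 1.30 for C2-C4, a bond order of 1.31 for C7-C3 and a bond order of 1.55 for C4-C7. The alkyne part has a bond order of 2.30 for C5-C8. C2-C8 has covered 59% of the way to its product bond order, and C3-C5 has covered 62% of the way to its product bond order. C3-C5 and C2-C8 are about equally far along at the transition state, with a synchronicity of 0.98 at the transition state. The path runs in one stage, and along the path C3-C5 and C2-C8 change together. On average the two breaking bonds stand at 61% of their change in bond order at the transition state. On the position of the saddle point along the path, the blind forecast that the transition state would be central does not hold: the transition state is late.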